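How high is the barrier for this step? `[Pd+:4](<-[P:5](C(C)(C)C)(C(C)(C)C)C)(<-[OH:3][B-:1](O)(O)[c:6]1cccs1)[c:2]1c2n(cc(n2)-c2oc(nn2)-c2ccc(cc2)N(C)C)cc(c1)C>>[Pd:4](<-[P:5](C(C)(C)C)(C(C)(C)C)C)(<-[OH:3][B:1](O)O)([c:2]1cc(C)cn2cc(-c3nnc(o3)-c3ccc(cc3)N(C)C)nc12)[c:6]1cccs1` What happens here is a transmetalation from boron to palladium. Palladium Pd4 carries P5, O3 and C2, and C2 belongs to a fused ring system that bears an oxadiazole and a dimethylaminophenyl group. The phosphine is di-tert-butylmethylphosphine, bound through P5. Boron B1 carries O3, further hydroxyl groups and the thienyl ring through C6. The drawing leaves it out, but C6 bridges B1 and Pd4 from the start. Pd4-C6 forms and C6-B1 breaks. The neural network potential OrbMol v2 yielded energies and coordinates.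

The forecaster read the start as a zwitterion, a cationic palladium holding a negatively charged borate through O3, with C6 already leaning onto Pd4, and reasoned that much of the reorganisation was already done. It took the thienyl ring as electron-rich, with a nucleophilic ipso carbon, and saw Pd4 as electrophilic, its cationic charge helping, with the site opposite the phosphine open. It held that the aryl group at C2 stayed in place opposite O3 and weakened that dative contact without breaking it. Along the path it pictured C6 sliding from a pi-type contact to a true sigma bond while B1 went from tetrahedral to trigonal. It judged the product clearly downhill, as the charge separation collapsed into a neutral palladium diorganyl holding boric acid weakly through O3, with part of that gain lost to placing the carbon donors side by side and to the weakened O3 bond. It took the strain of the ring of Pd4, O3, B1 and C6 as the main cost, and so foresaw a modest barrier and a saddle point early to central, with the forming contact already well advanced and the breaking bond stretched only moderately.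

Gas-phase electronic energy is meant, counted from the starting minimum. The computation shows a climb of 11.5 kcal/mol to the saddle point. The path was traced from a single starting conformer. The guess of 10.0 kcal/mol for the barrier lay 1.5 kcal/mol too low. The end lies 2.7 kcal/mol below the start. The end faces a return barrier of 14.2 kcal/mol. The guess of -16.0 kcal/mol for end minus start turned out 13.3 kcal/mol too low. Only this step of the coupling was computed, starting from the bound boronate. At the saddle point the four atoms on Pd4 pair off, C6 across from P5 and O3 across from C2. Pd4-C2 goes from 1.97 Å before the step to 1.98 Å in the transition structure and to 1.97 Å after the step. B1-O3 is 1.48 Å in the transition structure, against 1.54 Å before the step and 1.39 Å after the step. The sum of the three oxygen-boron-oxygen angles at B1 moves from 331° through 344° at the saddle point to 360°. The angle Pd4-C6-B1 runs from 86° before the step to 81° at the saddle point. The potential was trained to match ωB97M-V/def2-TZVPD. Before the step Pd4-C6 is 2.33 Å, at the transition state 2.11 Å, after the step 2.03 Å. For the forming bond at the transition state the guess was 2.20 Å, 0.09 Å too long. C6-B1 is 1.65 Å before the step and 2.02 Å in the transition structure. On the breaking bond at the saddle point the forecaster offered 1.85 Å, which is 0.17 Å too short.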